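How high is the barrier when a palladium alkyl passes a hydrogen from the carbon beside the metal-bound carbon over to the metal? Start and end of the step stand in this drawing: `[Pd:2]([Br:5])(<-[C:4]1N(c2c(cccc2C)C)C=CN1c1c(cccc1C)C)[CH2:6][CH2:3]c1ccc2c(n1)n(Cc1ccc(C(C)(C)C)cc1)c(c2)C(=O)O>>[PdH:2]<-1(<-[CH2:6]=[CH:3]1c1nc2n(c(cc2cc1)C(O)=O)Cc1ccc(C(C)(C)C)cc1)(<-[C:4]1N(c2c(C)cccc2C)C=CN1c1c(cccc1C)C)[Br:5]`. As drawn, the step is a beta-hydride elimination at palladium. At the start Pd2 carries a dixylyl imidazolylidene carbene and bromide. The third group on the metal is the alkyl chain, which runs from Pd2 through C6 to C3. C3 bears a pyridine ring fused to a pyrrole ring, and the pyrrole nitrogen holds a tert-butylbenzyl group while the neighbouring ring carbon holds a carboxylic acid. The drawing leaves it out, but at the start H3 and C3 are already held by Pd2, an agostic contact. The source of geometries and energies is OrbMol v2, which is a neural network potential. In the drawing Pd2-H3 forms while C3-H3 breaks; C3 joins Pd2 as part of the bound alkene. On Pd2, C6 lies opposite C4 at the start and the former H3 opposite Br5 at the end, and no rearranged form was computed.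

The forecaster, given the drawing, the type of step and a note on the start, and no number, reasoned that the agostic start was already primed, with C3-H3 stretched and little reorganisation left, and that sliding H3 onto the metal while C3 moved in side-on needed only a small barrier. It took the strongly donating carbene C4, opposite C6, to weaken Pd2-C6 and to favour turning that alkyl bond into an alkene contact. Bromide, opposite the site of H3, exerted only a weak pull, it judged, and the metal could hold H3 firmly there. The xylyl flanks crowded the metal, it thought, but left the in-plane arrangement of the step largely undisturbed. The aryl on C3, an electron-poor pyridine ring, promised to conjugate with the developing alkene and, the forecaster mistakenly thought, to accept partial positive charge at C3 (an electron-poor ring is better suited to negative charge), at the price of some bulk. It therefore called the reaction slightly uphill, the agostic contact being traded for a hydride and an alkene contact at some cost in the strong carbon-hydrogen bond, with a fairly late saddle point, Pd2-H3 almost at hydride length and C3-H3 well stretched.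

The calculation begins with the bonds that carry the hydrogen. Before the step C3-H3 is 1.22 Å, at the saddle point 1.63 Å; on C3-H3 at the saddle the forecaster named 1.52 Å, which is 0.11 Å too short. Pd2-H3 is 1.56 Å in the transition state and 1.53 Å after the step; the guess for Pd2-H3 at the saddle, 1.60 Å, turned out 0.04 Å too long. Before the step Pd2-C3 is 2.27 Å, at the saddle point 2.24 Å. The carbon chain and the other ligands on the metal move along with the transfer. Before the step C6-C3 is 1.48 Å, at the transition state 1.41 Å, after the step 1.36 Å. At the transition state Pd2-C6 comes to 2.12 Å; it is 2.01 Å before the step and 2.27 Å after the step. Pd2-C4 is 2.09 Å before the step, 2.05 Å in the transition state and 1.99 Å after the step. Pd2-Br5 passes from 2.46 Å through 2.52 Å in the transition state to 2.56 Å. The angle C6-Pd2-Br5 goes from 95° before the step to 92° at the transition state and to 82° after the step.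

The energies belong to the same stationary points. OrbMol v2 aims to copy ωB97M-V/def2-TZVPD, and a small network taught at that level on like steps corrected the electronic energies. Zero-point energy is left out of the electronic energies, while a hydrogen moves in this step. Counting starts at the starting form, with gas-phase electronic energy. On this scale the computation gives an activation barrier of 1.5 kcal/mol. The barrier belongs to a single starting conformer. The guess for the barrier, 5.0 kcal/mol, was 3.5 kcal/mol too high. The second minimum sits 2.7 kcal/mol below the first, and the guess of 3.0 kcal/mol for end minus start lay 5.7 kcal/mol too high. In one direction, forward or back, the barrier lies near the method's error. Only this step of the cycle was calculated.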